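Which bonds have to be made and broken in `[H]/[N:5]=[C:8](/OC)[C:3](C)(O)[O:7]C>>CO[C:8]1([O:7]C)[NH:5][C:3]1(C)O`, and how does the barrier of this step come out in two kinds of calculation?

A carbon-nitrogen bond forms, a carbon-oxygen bond forms, a carbon-oxygen bond breaks and a carbon-nitrogen double bond becomes a single bond: this pattern the step shares with the other members of its class, steps that start from one molecule, all from a public data set, all recomputed alike. The class takes in which changing bonds share an atom and leaves out all else in a structure; in size the members go up to 9 non-hydrogen atoms.

Two bonds have to be made, C3-N5 and C8-O7, and one has to be broken, C3-O7; C8-N5 drops to a single bond. The reactant is one open-chain molecule built on two neighbouring carbons, C3 and C8. C8 is double-bonded to N5, which carries one hydrogen, and it also bears a methoxy group. C3 has four single bonds: to C8, to a methyl group, to a hydroxy group, and to O7, the oxygen of a second methoxy group. N5 and C3 are unbonded in the reactant, with C8 between them, and O7 and C8 are unbonded, with C3 between them. The step carries O7 with its methyl group from C3 over to C8, and N5 takes up the place on C3 that O7 gives up. At the saddle point the reacting atoms form a ring of four atoms. What is new in the product is a three-membered ring of C3, N5 and C8, an aziridine. In it C8 bears two methoxy groups, and C3 bears the methyl and hydroxy groups.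

On geometries from B3LYP-D3(BJ)/def2-SVP throughout: electronic energies in the gas phase, with barriers from the minimum at the reactant end of the path. At B3LYP-D3(BJ)/def2-SVP this step's barrier is 63.2 kcal/mol, at ωB97M-V/def2-TZVP 67.0 kcal/mol: a move by +3.8 kcal/mol. In its class, 74 steps computed alike, the same change comes to +0.9 kcal/mol in the median and to between -3.3 kcal/mol and +3.1 kcal/mol in eight of ten: this step lies over the upper end of that span. A median move of +0.9 kcal/mol against an allowance of 4.2 kcal/mol: on a next step of this class computed alike the median settles little; the barrier at B3LYP-D3(BJ)/def2-SVP with the median added came within that allowance of the barrier at ωB97M-V/def2-TZVP in eight of ten or more of these steps. If nothing is added, this step's barrier at B3LYP-D3(BJ)/def2-SVP is 3.8 kcal/mol off the one at ωB97M-V/def2-TZVP; once the median is added the distance is 2.9 kcal/mol (the sum: 64.1 kcal/mol): within the allowance; that allowance is the span's longer side from the median: a step can lie beyond the end nearer the median and within the allowance. The 74 steps counted include this step.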